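Begin at the reactant end of the path, before any bond has started to change: two separate molecules stand on the left of the arrow. The whole step, with its reacting atoms labelled, runs `C[N-:3][N+:4]#[C:2]C(F)(F)F.CO[C@@H](C)[CH:8]=[O:7]>>CO[C@@H](C)[C@H:8]1[N:3](C)[N:4]=[C:2](C(F)(F)F)[O:7]1`. As drawn, from left to right, this step is a 1,3-dipolar cycloaddition of a nitrile imine to a carbonyl group.

What is each partner? The first molecule, `C[N-:3][N+:4]#[C:2]C(F)(F)F`, offers a chain of three reacting atoms: C2, N4 and N3. A triple bond joins C2 to N4, N4 carries the formal positive charge, and N3 carries the formal negative charge. Which groups sit on this chain? C2 bears a trifluoromethyl group, N3 bears a methyl group, and N4, in the middle, has only its two chain neighbours. The second molecule, `CO[C@@H](C)[CH:8]=[O:7]`, is an aldehyde. A double bond joins C8 to O7, and C8 carries one hydrogen. Next to C8 stands a carbon drawn as a stereocentre, and that carbon bears a methoxy group, a methyl group and a hydrogen.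

Now read across the arrow. Which bonds change? Two bonds form: C2-O7 links one end of the chain to the carbonyl oxygen, and N3-C8 links the other end to the carbonyl carbon. O7-C8 drops to a single bond. C2-N4, triple on the left, is drawn as a double bond on the right. N3-N4 is drawn as a single bond on both sides of the arrow. The formal charges on N3 and N4 are gone from the drawn product.

And what does the product look like? In `CO[C@@H](C)[C@H:8]1[N:3](C)[N:4]=[C:2](C(F)(F)F)[O:7]1` you find a five-membered ring, running from O7 to C2, N4, N3, C8 and back to O7. C8 is now drawn as a second stereocentre, with its hydrogen and the side chain that holds the methoxy group.

Note where the groups fall. The trifluoromethyl group stands on C2, which takes the new bond to O7. The methyl group stands on N3, which takes the new bond to C8. The carbon with the methoxy group stands next to C8. O7 and N4 carry no group at all.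

At the saddle point, the reacting atoms form a ring of five atoms. How far along the path does that point lie?

A bond's progress is the share made of its change in Wiberg bond order from end to end of the path; the energies, electronic, in the gas phase, at B3LYP-D3(BJ)/def2-SVP, count from the complex of the two partners. 9.7 kcal/mol up to the saddle point, -46.1 kcal/mol from end to end of the path. The saddle point in numbers: C2-O7 2.12 Å (bond order 0.23) and N3-C8 2.16 Å (bond order 0.29). The 54 steps of its class, computed alike, have a median of 26% for how far the two forming bonds have come at the saddle point, and eight of ten lie between 25% and 29%; here it is 26% on the mean: this step lies at that median. These steps split at their median reaction energy, -42.9 kcal/mol: the more downhill half has its saddle points at a median of 26%, the other half at 27%: within a point of each other: in this class the two halves do not part; this step is of the more downhill half. Three classes computed alike, in the order of their median reaction energies, each with that median and with the median of how far the bonds have come at its saddle points: this step's own class, 54 steps: -42.9 kcal/mol, 26%; 53 steps of the kind a 1,3-dipolar cycloaddition of a diazo compound to an imine: -14.6 kcal/mol, 37%; 59 steps of the kind a retro-Diels-Alder loss of carbon dioxide from the bicyclic adduct of a 2-pyrone and an alkene: -8.5 kcal/mol, 54%. On a next step of this step's class allow for 3 points to either side of the class's median: eight of ten or more of its steps lie within that.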